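`C[CH:3]([NH:9][NH:5]O)[CH:1](C)C`

C3 carries a methyl group and is bonded to N9 and to C1. C1 carries two methyl groups and one hydrogen. N9 bears one hydrogen and links C3 to N5, and N5 bears a hydroxyl group and the hydrogen H5.

Which bonds does the step touch? The step as drawn is `C[CH:3]([NH:9][NH:5]O)[CH:1](C)C>>C[CH-:3]/[NH+:9]=[N:5]/O.C[CH2:1]C`. C1-H5 forms, C3-C1 breaks and N5-H5 breaks, all in the same step. H5 leaves N5 and ends on C1, which goes off with its two methyl groups as propane. The fragment left behind keeps C3, N9, N5 and the hydroxyl group. It is drawn with a negative charge on C3 and a positive charge on N9, and its two nitrogens are joined by a double bond. N9 keeps its hydrogen and stays bonded to both C3 and N5, the methyl group stays on C3, and the hydroxyl group stays on N5.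

How hard should this be, judged from the structures alone? The forecaster reasoned that breaking a saturated carbon-carbon bond would cost a great deal. It reasoned that the negative charge on C3 would be stabilised only by the neighbouring nitrogen. The forecaster thought the methyl groups would do nothing to help that charge. The forecaster pictured the fragment that keeps C3 as a species of very high energy. It expected a hard shift of H5, since the cycle that H5 would have to cross would deny it a linear passage. The forecaster inferred a barrier height from these demands. The forecaster concluded that the transition state should look like the products. It reasoned that C3-C1 would change before N5-H5, and that the path should run in two stages.

What is there to follow in the molecule along the path? Three distances are the ones to watch, two around H5 and one between C3 and C1. For all that comes now, energies are given in electronic energy at B3LYP-D3(BJ)/def2-SVP in the gas phase, unless something else is named, and a barrier is counted from the minimum at the reactant end of the path. Charges are IAO charges and bond orders are Wiberg bond orders in the IAO basis. 3% into the stretch of the path in which the bonds change, the electronic energy at B3LYP-D3(BJ)/def2-SVP in the gas phase stands at 32.7 kcal/mol above the minimum at the reactant end of the path; C1-H5 is 2.02 Å long (bond order 0.03), C3-C1 is 1.87 Å long (0.86), N5-H5 is 1.02 Å long (0.87).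

Where on the path does the top of the climb stand? The transition state lies at 69% of the stretch of the path in which the bonds change. The atoms around H5 are the ones to read at this saddle point. 69% into the stretch of the path in which the bonds change, the electronic energy at B3LYP-D3(BJ)/def2-SVP in the gas phase stands at 71.2 kcal/mol above the minimum at the reactant end of the path; C1-H5 is 1.50 Å long (bond order 0.37), C3-C1 is 2.54 Å long (0.33), N5-H5 is 1.22 Å long (0.55). Turning to the position of this saddle point, the blind forecast that the transition state would be late does not hold: judged by how far the bond changes have come, the transition state is central.

How high is that saddle point above the reactant end? The calculation finds a barrier in electronic energy above the minimum at the reactant end of the path at B3LYP-D3(BJ)/def2-SVP in the gas phase that comes to 71.2 kcal/mol. Beside it stands a barrier in electronic energy above the minimum at the reactant end of the path at ωB97M-V/def2-TZVP//B3LYP-D3(BJ)/def2-SVP in the gas phase that comes to 79.0 kcal/mol. The blind forecast of 62.0 kcal/mol for the barrier in electronic energy above the minimum at the reactant end of the path at B3LYP-D3(BJ)/def2-SVP in the gas phase was 9.2 kcal/mol too low.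

How many stages does the path pass through? On the shape of the path, the blind forecast that the path would run in two stages does not hold: the path has a single stage.

Do the bonds change together or one after the other? The marks to compare are the midpoints of the three bonds along the stretch. C3-C1 is half changed at 60% of the stretch of the path in which the bonds change. N5-H5 is half changed at 72% of that stretch, and C1-H5 is half changed at 72% of that stretch. The three bonds can also be set side by side at the saddle point itself. At the transition state, C3-C1 is further along than N5-H5, and C3-C1 is further along than C1-H5 at the transition state. The blind forecast that C3-C1 would change before N5-H5 along the path has the numbers leaning in its favour: they put C3-C1 ahead, though not by enough on every measure for a firm call.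

What is left of the three bonds beyond the saddle point? The same three distances answer this question. 98% into the stretch of the path in which the bonds change, the electronic energy at B3LYP-D3(BJ)/def2-SVP in the gas phase stands at 46.4 kcal/mol above the minimum at the reactant end of the path; C1-H5 is 1.10 Å long (bond order 0.87), C3-C1 is 2.72 Å long (0.03), N5-H5 is 1.78 Å long (0.07). At 98% of that stretch the path is not yet at its end: the energy there lies 21.0 kcal/mol above the minimum at the product end of the path. This step has a reaction energy in electronic energy between the minima at the two ends of the path at B3LYP-D3(BJ)/def2-SVP in the gas phase that comes to 25.4 kcal/mol.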